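`C[Si](C)(C)[N:7]=[N+:2]=[N-:1].FC(F)(F)OC[C:4]#[CH:8]`

Two bonds have to be made in this step, N7-C4 and N1-C8, and the drawing marks none for breaking: `C[Si](C)(C)[N:7]=[N+:2]=[N-:1].FC(F)(F)OC[C:4]#[CH:8]>>C[Si](C)(C)[n:7]1[n:2][n:1][cH:8][c:4]1COC(F)(F)F`. The step drawn here, read from left to right, is a 1,3-dipolar cycloaddition of an azide to an alkyne. Read the left side first. The azide is a chain of three nitrogens: N7 carries the trimethylsilyl group, N2 stands in the middle with a formal plus charge, and N1 at the end of the chain has a formal minus charge. The alkyne has its triple bond between C4 and C8. C8 is the terminal carbon and carries one hydrogen. C4 carries a methylene group, and that methylene leads through an oxygen to a trifluoromethyl group.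

Now the right side. N7 is bonded to C4, so the silyl group and the side chain end up on neighbouring ring atoms. N1 is bonded to C8, which keeps its hydrogen. The right side holds a five-membered ring of three nitrogens and two carbons, with no formal charge left on it. N7-N2, N2-N1 and C4-C8 stay in place as ring bonds. The bond from silicon to nitrogen is drawn on both sides, and so is the bond from the ring carbon to the methylene group.

The drawing gives no energies, so the path has to be followed from the two partners toward the ring. For the numbers, the level is B3LYP-D3(BJ)/def2-SVP in the gas phase, the energies are given in electronic energy and a barrier is counted from the complex of the two partners, unless something else is named. For the bonds, by bond order is meant the Wiberg bond order in the IAO basis.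

Where along the path does the transition state lie? The transition state comes at 33% of the stretch of the path in which the bonds change. Look at the gap between N7 and C4, and at the gap between N1 and C8. 33% into the stretch of the path in which the bonds change, the electronic energy at B3LYP-D3(BJ)/def2-SVP in the gas phase stands at 20.4 kcal/mol above the complex of the two partners; N7-C4 is 2.17 Å long (bond order 0.30), N1-C8 is 2.11 Å long (0.34).

How high is the climb to the transition state? The calculation finds a barrier that comes to 20.4 kcal/mol in electronic energy above the complex of the two partners at B3LYP-D3(BJ)/def2-SVP in the gas phase. Beside it stands a barrier that comes to 24.5 kcal/mol in electronic energy above the complex of the two partners at ωB97M-V/def2-TZVP//B3LYP-D3(BJ)/def2-SVP in the gas phase.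

How far have the two forming bonds come at that point? At the transition state the two forming bonds stand, on average, at 24% of their change in bond order; under 40% counts as early and over 60% as late, so it is early; the per cent of the stretch measures something else, the place on the way. Along the path the bonds change in one stage.

Then back to N7-C4 and N1-C8. 96% into the stretch of the path in which the bonds change, the electronic energy at B3LYP-D3(BJ)/def2-SVP in the gas phase stands at 46.2 kcal/mol below the complex of the two partners; N7-C4 is 1.52 Å long (bond order 1.13), N1-C8 is 1.43 Å long (1.25). The point at 96% of that stretch is not the path's end: its energy stands 16.4 kcal/mol above the minimum at the product end of the path. The step has a reaction energy of -62.6 kcal/mol in electronic energy between the minima at the two ends of the path at B3LYP-D3(BJ)/def2-SVP in the gas phase.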